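`CCOC(=O)[CH2:5]/[CH:4]=[CH:1]\[CH:11]=[CH:6]/[CH:3]=[CH2:10]`

The ester group sits directly on one reacting carbon, C5, and the other reacting carbon, C10, is a methylene end carrying two hydrogens and nothing else: `CCOC(=O)[CH2:5]/[CH:4]=[CH:1]\[CH:11]=[CH:6]/[CH:3]=[CH2:10]>>CCOC(=O)/[CH:5]=[CH:4]/[CH:1]=[CH:11]\[CH:6]=[CH:3]/[CH3:10]`. As drawn, from left to right, this step is a [1,7]-sigmatropic hydrogen shift.

The reactant is an ethyl ester whose carbonyl carbon is joined to C5. C5 is a saturated carbon bearing two hydrogens, H5 among them, and it links the ester group to a run of three double bonds. Those double bonds are C4-C1, C11-C6 and C3-C10, with the single bonds C1-C11 and C6-C3 between them, and the chain stops at C10. C4-C1 and C11-C6 are both drawn cis. Each carbon from C4 to C3 carries one hydrogen and no other substituent, so the ester group is the only group on the chain.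

In the step, H5 leaves C5 and arrives on C10, at the far end of the seven-carbon chain: H5-C5 breaks and H5-C10 forms. The three double bonds shift along the chain by one position. C5-C4 rises to a double bond, as do C1-C11 and C6-C3, while C4-C1, C11-C6 and C3-C10 each drop to a single bond.

In the product, C10 bears three hydrogens and is a methyl end. C5 keeps one hydrogen and the ester group, and its new double bond to C4 is drawn trans, so the ester group now stands directly on the run of double bonds. The new double bonds C1-C11 and C6-C3 are drawn cis.

Gas phase, electronic energies, barriers from the reactant at its lowest located minimum; the geometries come from B3LYP-D3(BJ)/def2-SVP. This step's barrier reads 17.5 kcal/mol at B3LYP-D3(BJ)/def2-SVP and 19.7 kcal/mol at B3LYP-D3(BJ)/def2-TZVP, a move by +2.2 kcal/mol. Among the 151 steps of its class computed alike the median move is +2.1 kcal/mol; between +1.8 kcal/mol and +2.7 kcal/mol lie eight of ten: this step lies inside that span. For a next step of this class computed alike: add the class's median to the barrier at B3LYP-D3(BJ)/def2-SVP and allow for 0.6 kcal/mol: so near the sum came to the barrier at B3LYP-D3(BJ)/def2-TZVP in eight of ten or more of these steps. Tried on this step: 19.6 kcal/mol expected, 19.7 kcal/mol found at B3LYP-D3(BJ)/def2-TZVP: off by 0.1 kcal/mol, inside the allowance.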